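We put the reaction on the board as drawn: `C/[CH:3]=[CH:4]/[CH2:5][O:1]/[CH:9]=[CH:6]/c1ccncc1>>C[C@H:3]([CH:4]=[CH2:5])[C@@H:6](c1ccncc1)[CH:9]=[O:1]`. Which has come furthest at the transition state, the breaking bond between the ether oxygen and the allylic methylene carbon, or the forming bond between the pyridyl-bearing vinyl carbon and the methyl-bearing alkene carbon? The reactant is a crotyl vinyl ether whose vinyl end holds a pyridine ring; the product is an aldehyde with a terminal vinyl group. C6-C3 forms and O1-C5 breaks, and the reacting atoms make a ring of six atoms, a boat.

Reactant end of the path, transition state, product end: in that order, the Wiberg orders (IAO basis, at B3LYP-D3(BJ)/def2-SVP) of the bonds that change: C6-C3 0.00, 0.23, 0.95; O1-C5 0.93, 0.30, 0.00; C9-O1 1.12, 1.50, 1.93; C5-C4 1.02, 1.47, 1.98; C6-C9 1.72, 1.39, 0.98; C4-C3 1.91, 1.48, 1.01.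

O1-C5 joins the ether oxygen to the methylene carbon of the crotyl group, and C6-C3 joins the carbon next to the pyridine ring to the carbon that bears the methyl group; the calculation finds that of the bonds that form or break, O1-C5, which breaks, has come furthest at the transition state, 68% of its change in bond order, and C6-C3, which forms, least, 25%. A synchronicity of 1 would mean that the bonds that form or break (C6-C3 and O1-C5) have all gone through the same share of their change in bond order at the transition state; it is 0.53, and the bonds that only change their order are not counted in it.

Again reactant end, transition state, product end of the path: the labelled atoms' IAO charges, at B3LYP-D3(BJ)/def2-SVP, in e: C6 -0.24, -0.21, -0.16; C9 0.09, 0.17, 0.26; O1 -0.31, -0.43, -0.37; C5 -0.04, -0.14, -0.30; C4 -0.16, -0.17, -0.12; C3 -0.11, -0.04, -0.08.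

O1 is the ether oxygen of the reactant and the aldehyde oxygen of the product, with the methylene carbon on one side and the vinyl carbon on the other, and the largest shift toward negative charge among the labelled atoms on the way to the transition state is O1's: 0.12 e. Of the whole shift in charge on the labelled atoms about half lies before the transition state. Added up over the changing bonds that end at one atom, the Wiberg orders at the reactant end of the path, at the transition state and at the product end come to: O1 (O1-C5 and C9-O1): 2.05, 1.80, 1.93, lowest at the transition state.

For the passage of the crotyl vinyl ether through this boat we have a 34.1 kcal/mol barrier in electronic energy above the reactant at its lowest located minimum at ωB97M-V/def2-TZVP//B3LYP-D3(BJ)/def2-SVP in the gas phase.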